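`Cl[C:2][CH2:9]C1OCCO1`

H9-C2 has to form and H9-C9 has to break in the step in front of you: `Cl[C:2][CH2:9]C1OCCO1>>Cl/[CH:2]=[CH:9]/C1OCCO1`. The step drawn here, read from left to right, is a 1,2-shift of hydrogen in a singlet carbene.

What sits on the reacting atoms? C2 is bonded to the chlorine and to C9, and on the left it holds no hydrogen. C9 carries H9, a second hydrogen and a carbon of the ring. That ring has five members, two of them oxygen atoms. On the right, C2 carries the chlorine and the former H9, C9 keeps its other hydrogen and the ring, and C9-C2 rises to a double bond. So one hydrogen crosses between two neighbouring carbons.

That leaves you several questions. Where does the hydrogen stand at the top of the path? Has one bond come further than the other? Which way does charge move? How high is the barrier, and where does the step end?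

Begin with the geometry. For the scale, take the two ends of the path, where the calculation has H9-C9 at 1.11 Å at the reactant end of the path and H9-C2 at 1.09 Å at the product end of the path. Now look at the hydrogen in the crossing: the optimised structure has 1.33 Å for H9-C2 and 1.30 Å for H9-C9 at the transition state.

How far has each bond come? For this question and the next, the charges are IAO charges and the bond orders are of Wiberg's kind, in the IAO basis, at B3LYP-D3(BJ)/def2-SVP. You can read an H9-C2 bond order of 0.45 at the transition state beside an H9-C9 bond order of 0.45. Put as progress, H9-C2 stands at 45% of its change in bond order, and H9-C9 stands at 48% of its change in bond order. At the transition state, H9-C9 and H9-C2 are about equally far along. What about the bond between the two carbons, drawn single on the left and double on the right? The same structure has a C9-C2 bond order of 1.47 at the transition state. And where does this point lie between reactant and product? The saddle point is central, and along the path the bonds change in one stage.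

Now the charge question, taken atom by atom. The calculation places a charge of -0.30 e on C9 at the reactant end of the path and a charge of -0.16 e on C9 at the transition state. On the receiving side you have a charge of -0.17 e on C2 at the reactant end of the path and a charge of -0.28 e on C2 at the transition state.

Now, how high is the climb? Unless something else is named, barriers are counted from the minimum at the reactant end of the path and given in electronic energy, in the gas phase, at ωB97M-V/def2-TZVP//B3LYP-D3(BJ)/def2-SVP. Compare several functionals on the same geometries: one set of structures, the saddle point and the minima on both sides as optimised at B3LYP-D3(BJ)/def2-SVP, gives a barrier in electronic energy above the minimum at the reactant end of the path in the gas phase of 12.0 kcal/mol at B3LYP-D3(BJ)/def2-SVP, 12.5 kcal/mol at B3LYP-D3(BJ)/def2-TZVP, 10.0 kcal/mol at PBE0-D3(BJ)/def2-SVP, 11.3 kcal/mol at ωB97X-D/6-311+G(d,p) and 11.0 kcal/mol at ωB97M-V/def2-TZVP. What does a surrounding polar continuum do? The barrier, counted from the reactant at its lowest located minimum, falls by 1.6 kcal/mol on the way from the gas phase into the SMD (solvation model based on density) continuum model of acetonitrile, at B3LYP-D3(BJ)/def2-SVP, in electronic energy.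

And where does the step end? You arrive at a reaction energy of -57.6 kcal/mol in electronic energy between the minima at the two ends of the path at ωB97M-V/def2-TZVP//B3LYP-D3(BJ)/def2-SVP in the gas phase.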